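I start with what is drawn. The reactant is `O[NH:4][C:1](=[CH2:9])[CH:7]=[CH2:5]`. N4 carries a hydroxyl group and one hydrogen. N4 is bonded to C1. C1 bears a terminal methylene, C9, through a double bond. C1 is also bonded to C7, and C7 is double-bonded to the terminal methylene C5. So I have a nitrogen sitting on the inner carbon of a four-carbon chain with two double bonds.

Now the product, `O[N@H+:4]1[CH2:5][CH-:7][C:1]1=[CH2:9]`. N4 is bonded to C5. That gives a ring made of N4, C5, C7 and C1. N4 now has a formal positive charge and keeps its hydrogen and its hydroxyl group. C7 has a formal negative charge. C9 is still drawn as a methylene outside the ring.

Which bonds must change? N4-C5 forms. C7-C5 drops to a single bond. Those are the changes that the drawing shows. At the transition state the reacting atoms form a ring of four atoms.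

My questions are these. Where on the path does the transition state lie? Do the bonds change in one go or in separate phases? How high is the barrier?

I settle the conventions, then I walk. On energies, barriers are counted from the minimum at the reactant end of the path; unless something else is named they are given in electronic energy, in the gas phase, at B3LYP-D3(BJ)/def2-SVP. On bonding, charges are IAO charges and bond orders are Wiberg bond orders in the IAO basis.

Now the manner of change. In the calculation, along the path the bonds change in one stage. That leaves me one bond to follow as my marker, and I choose the new one between nitrogen and the terminal carbon.

I pick a point in the middle of the stretch and look at the gap between N4 and C5. There, at 48% of the stretch of the path in which the bonds change the electronic energy at B3LYP-D3(BJ)/def2-SVP in the gas phase is 58.8 kcal/mol above the minimum at the reactant end of the path, with N4-C5 at 2.00 Å (bond order 0.34).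

Where does this bond pass the middle of its own change? The computed path says that N4-C5 reaches half of its change at 58% of the stretch of the path in which the bonds change.

Next question, the position of the top. The answer is that the transition state lies at 71% of that stretch. As a verdict on that position, judged by how far the bond changes have come, the transition state is late.

How high is that top? The path's own level yields a barrier of 64.5 kcal/mol in electronic energy above the minimum at the reactant end of the path at B3LYP-D3(BJ)/def2-SVP in the gas phase. A second level on the same geometry yields a barrier of 65.5 kcal/mol in electronic energy above the minimum at the reactant end of the path at ωB97M-V/def2-TZVP//B3LYP-D3(BJ)/def2-SVP in the gas phase.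

One more look, on the product side of the top. I want the distance between N4 and C5 again, and the energy beside it. Here, at 77% of the stretch of the path in which the bonds change the electronic energy at B3LYP-D3(BJ)/def2-SVP in the gas phase is 64.3 kcal/mol above the minimum at the reactant end of the path, with N4-C5 at 1.76 Å (bond order 0.69).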